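`C[C:3](C)=[N:6]/[C:1](O)=[CH:2]\C`

Student: Which atoms make up the ring at the saddle point of this step, and what happens to the bonds among them?

Tutor: The ring of the reacting atoms at the saddle point has four members, C1, C2, C3 and N6, and the reaction is drawn as `C[C:3](C)=[N:6]/[C:1](O)=[CH:2]\C>>C[C:3]1(C)[N:6]=[C:1](O)[C@@H:2]1C`. The bonds that change in this step: a carbon-carbon bond forms, a carbon-nitrogen single bond becomes a double bond, a carbon-carbon double bond becomes a single bond and a carbon-nitrogen double bond becomes a single bond; the members of its class, steps that start from one molecule, drawn from a public data set and recomputed here, share this pattern. For the class it counts which bonds change and which of them share an atom, nothing else in the molecule; no member has more than 10 non-hydrogen atoms. The reactant is one open chain, and its reacting atoms run C3, N6, C1, C2. C3 bears two methyl groups and is doubly bonded to N6. N6 carries no hydrogen and is joined by a single bond to C1. C1 bears a hydroxyl group and is doubly bonded to C2, and C2 bears one hydrogen and one methyl group. The two ends of this stretch of chain, C3 and C2, are the atoms that become joined: C3-C2 forms. C3-N6 drops to a single bond, C1-N6 rises to a double bond and C1-C2 drops to a single bond. What is new in the product is a four-membered ring, in which C3 bears its two methyl groups, N6 and C2, while C2 bears its hydrogen, its methyl group, C1 and C3, and is drawn as a stereocentre of one configuration. The two barriers are taken from the minimum at the reactant end of the path; one level serves throughout, B3LYP-D3(BJ)/def2-SVP in the gas phase, for geometries and harmonic frequencies too; in this class one molecule passes through the saddle point. To the electronic barrier is added the change in zero-point energy, the energy that a molecule's vibrations keep even at absolute zero. In electronic energy the barrier is 40.5 kcal/mol, with zero-point energy 39.9 kcal/mol: this step's correction comes to -0.6 kcal/mol. Four in five of 190 counted steps of the class show a correction from -1.7 kcal/mol to -0.4 kcal/mol, median -0.9 kcal/mol; this step's correction lies inside that range. A margin of 0.8 kcal/mol around the electronic barrier less 0.9 kcal/mol took in at least four in five of these steps: keep it for a further step. Here: 39.6 kcal/mol with the median correction, 39.9 kcal/mol by the calculation: 0.3 kcal/mol apart, inside the margin.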